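`C[C:7](O)=[O:1].N[N:4](N)[CH3:6]`

N4-C7, C6-O1, C6-N4 and C7-O1 are the bonds at stake in `C[C:7](O)=[O:1].N[N:4](N)[CH3:6]>>C[C@@:7](O)([O:1][CH3:6])[N:4](N)N`. A carbon-nitrogen bond forms, a carbon-oxygen bond forms, a carbon-nitrogen bond breaks and a carbon-oxygen double bond becomes a single bond: this pattern the step shares with the other members of its class, steps that start from two molecules, all from a public data set, all recomputed at one level. In the steps of one class the same bonds change and the same ones share an atom; the members have at most 10 non-hydrogen atoms.

What are the two molecules? The one on the left is acetic acid. C7 is its carboxyl carbon, and it bears a methyl group, a hydroxyl group and O1, to which it is doubly bonded. O1 has no other neighbour. The one on the right is a chain of three nitrogens with N4 in the middle. Each end of the chain is an amino group, and N4 bears a third substituent, a methyl group whose carbon is C6. Neither molecule carries a formal charge.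

What happens between the labelled atoms? C6-N4 breaks, and C6 is bound to O1 through the new bond C6-O1. N4-C7 forms, and C7-O1 drops to a single bond. At the saddle point C7, O1, C6 and N4 are the four atoms of a ring.

What is new in the product? One molecule stands where there were two. O1 now belongs to a methoxy group, and C7 bears four different substituents: methyl, hydroxyl, that methoxy group and N4 with its two amino groups. C7 is a stereocentre, drawn with one definite configuration.

The two barriers told here count from the separated molecules; in this class two molecules meet at the saddle point; all at B3LYP-D3(BJ)/def2-SVP, geometries and harmonic frequencies too, as ideal gases at 298.15 K and 1 atm each. From electronic to Gibbs free energy a barrier adds three changes: zero-point energy, thermal enthalpy, and entropy times minus the temperature. For this step the calculation gives 66.6 kcal/mol in electronic energy and 79.9 kcal/mol in free energy: its correction is +13.3 kcal/mol. +13.8 kcal/mol is the entropy term by itself: where two molecules moved and turned freely, one unit does so at the saddle point, and the rest has become vibration. Four in five of 120 counted steps of the class show a correction from +11.8 kcal/mol to +15.4 kcal/mol, median +14.0 kcal/mol; this step's correction lies inside that range. With only the electronic barrier of a further step in hand: add 14.0 kcal/mol, keep 2.2 kcal/mol as margin; at least four of five counted steps lay inside. This step's own sum, 80.6 kcal/mol, misses the computed 79.9 kcal/mol by 0.7 kcal/mol: inside the margin.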